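`[CH2:1]=[N+:8]=[N-:3].CO/[CH:7]=[CH:4]/C`

Two bonds have to be made, C1-C7 and N3-C4, and none of the drawn bonds is broken outright. That is all I will grant at the outset, so let me check it against the structures.

One partner is `[CH2:1]=[N+:8]=[N-:3]`, a chain of three atoms in which the methylene carbon C1 and the terminal nitrogen N3 sit on either side of the central nitrogen N8. N8 carries the formal positive charge, N3 the formal negative one. The other partner is `CO/[CH:7]=[CH:4]/C`, whose double bond joins C7, the carbon bearing the methoxy group, to C4, the carbon bearing the methyl group. The product is `CO[C@@H:7]1[CH2:1][N:8]=[N:3][C@H:4]1C`. In it C1 is bonded to C7 and N3 to C4, so a ring closes. Two further changes can be read off the drawings. C1-N8 drops to a single bond. C7-C4 drops to a single bond. The reacting atoms form a ring of five atoms at the transition state.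

What remains open cannot be read off any drawing. How high is the climb? Where on the path does its top lie? How far has each of the two new bonds come at a given place, and does the path pause anywhere between the two ends?

Before any number is accepted, its meaning has to be fixed. For everything that follows, energies are given in electronic energy at B3LYP-D3(BJ)/def2-SVP in the gas phase, unless something else is named, and a barrier is counted from the complex of the two partners. Likewise, charges are IAO charges and bond orders are Wiberg bond orders in the IAO basis.

Start at the reactant end and look at the two gaps that must close, the one between C1 and C7 and the one between N3 and C4. How wide are they there, and what has already been paid? According to the calculation, at 3% of the stretch of the path in which the bonds change the electronic energy at B3LYP-D3(BJ)/def2-SVP in the gas phase is 12.7 kcal/mol above the complex of the two partners, with C1-C7 at 2.59 Å (bond order 0.06), N3-C4 at 2.59 Å (0.05).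

Next, the top. Where is it? On the computed path the transition state comes at 37% of the stretch of the path in which the bonds change. What do the two gaps look like at that place? There, at 37% of the stretch of the path in which the bonds change the electronic energy at B3LYP-D3(BJ)/def2-SVP in the gas phase is 23.5 kcal/mol above the complex of the two partners, with C1-C7 at 2.20 Å (bond order 0.37), N3-C4 at 2.28 Å (0.31). As a verdict on its position, judged by how far the bond changes have come, the transition state is early.

The height itself deserves a second opinion. The optimised structures yield a 23.5 kcal/mol barrier in electronic energy above the complex of the two partners at B3LYP-D3(BJ)/def2-SVP in the gas phase. On the same geometries the other method returns a 25.6 kcal/mol barrier in electronic energy above the complex of the two partners at ωB97M-V/def2-TZVP//B3LYP-D3(BJ)/def2-SVP in the gas phase.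

How do the two new bonds stand relative to each other? A sceptic asks for one mark per bond. For the carbon-carbon contact, C1-C7 is half changed at 45% of the stretch of the path in which the bonds change. For the nitrogen-carbon contact, N3-C4 is half changed at 51% of that stretch.

Does anything interrupt the way between the two ends? As to its shape, the path runs in one stage.

One thing is left to inspect: the product end, where the ring of `CO[C@@H:7]1[CH2:1][N:8]=[N:3][C@H:4]1C` is all but closed. What are the lengths of the two contacts there, and where is the energy? Close to the end of the stretch, at 96% of the stretch of the path in which the bonds change the electronic energy at B3LYP-D3(BJ)/def2-SVP in the gas phase is 14.3 kcal/mol below the complex of the two partners, with C1-C7 at 1.58 Å (bond order 0.95), N3-C4 at 1.70 Å (0.87).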